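`C/[N:3]=[N+:9](\C)[N-:8]C(=O)CC#N.FC(F)[C:5]#[CH:6]>>C[N:3]1[N:9](C)[N:8](C(=O)CC#N)[CH:6]=[C:5]1C(F)F`

`C/[N:3]=[N+:9](\C)[N-:8]C(=O)CC#N.C[C:5]#[CH:6]>>C[N:3]1[N:9](C)[N:8](C(=O)CC#N)[CH:6]=[C:5]1C`

Taken from left to right as drawn, the one reaction is a 1,3-dipolar cycloaddition of an azimine to an alkyne and so is the other.

The difluoromethyl member and the methyl member share one left-hand partner, the azimine: a chain of three nitrogen atoms, N3, N9 and N8, with a methyl group on N3, a methyl group on N9 and the cyanoacetyl group on N8. N3-N9 is drawn as a double bond, N9 carries a positive formal charge and N8 a negative one. The second partner on the left-hand side is a terminal alkyne, with the triple bond C5-C6 and a hydrogen on C6. On the right-hand side of each reaction stands a single molecule, a ring of five atoms running N3, N9, N8, C6, C5. Two bonds stand there that the left-hand side lacks: N3-C5 forms and N8-C6 forms. N3-N9 drops to a single bond, C5-C6 is a double bond in the ring where it was triple, and the two formal charges are gone. The one group that is changed stands on C5: the difluoromethyl member has a difluoromethyl group there, the methyl member a methyl group. On both sides this group is bonded directly to C5, an atom whose bonds change; it lies one atom away from C6 and, on the right-hand side, one atom away from N3.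

Either member's reaction energy is a difference between the separate, relaxed molecules of the two sides: right-hand side less left-hand side; two reaction energies within 1.0 kcal/mol of each other are too close to call; otherwise the more negative one is named as the lower; what is compared throughout is the electronic reaction energy at B3LYP-D3(BJ)/def2-SVP; in the solvent model no structure is relaxed again: reactants and products stand as optimised in the gas phase.

In the gas phase the difluoromethyl member shows a reaction energy of -67.1 kcal/mol, the methyl member one of -62.0 kcal/mol: a difference of 5.1 kcal/mol, and the difluoromethyl member lies lower.

The reaction energies in a conductor-like polarizable continuum model of toluene are -63.7 kcal/mol (the difluoromethyl member) and -59.2 kcal/mol (the methyl member); the difluoromethyl member's reaction energy is the lower of the two, by 4.5 kcal/mol.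

The methyl member's reaction energy less the difluoromethyl member's equals the energy of an exchange on paper, in which the methyl member's reaction runs forwards and the difluoromethyl member's backwards.

Between the gas phase and the conductor-like model of toluene the shifts in reaction energy are +3.4 kcal/mol for the difluoromethyl member, +2.8 kcal/mol for the methyl member; the difference reads +5.1 kcal/mol in the gas phase and +4.5 kcal/mol in the conductor-like model of toluene and so changes by 0.6 kcal/mol.

The count for this class covers 570 pairs built from 377 reactions: by size, reaction energies shift by 3.7 kcal/mol in the median and differences change by 0.8 kcal/mol; eight in ten differences change by no more than 1.7 kcal/mol; ranking is possible in the gas phase for 447 pairs: in the conductor-like model of toluene the ranking comes out the same in 423, opposite in none, too close to call in 24; that count includes this pair.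

For one more pair from the class, take the difference in the conductor-like model of toluene to be its value in the gas phase: within 1.7 kcal/mol of that value eight times out of ten; in 423 of the 447 ranked pairs the lower member stays the same; for a single reaction energy the median shift is 3.7 kcal/mol, two times the difference's 0.8 kcal/mol or more; the 1.7 kcal/mol reflects how the differences scatter, not how accurate the continuum model is.

Carried over unchanged, this pair's difference would be off by 0.6 kcal/mol, within the 1.7 kcal/mol allowed; in the gas phase as in the conductor-like model of toluene, the lower reaction energy belongs to the difluoromethyl member.

How often such an estimate holds was counted on some computed cases of the class; for further cases it may hold less often.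

On the same geometries the more reliable ωB97M-V/def2-TZVP gives gas-phase reaction energies of -64.8 kcal/mol for the difluoromethyl member and -60.8 kcal/mol for the methyl member.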